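Which groups sit on the reacting atoms of `C=CC[N+:7](=[CH2:1])[O-:2].C1CC1[C:9]#[CH:8]>>C=CC[N:7]1[CH2:1][CH:8]=[C:9](C2CC2)[O:2]1`?

As drawn, from left to right, this step is a 1,3-dipolar cycloaddition of a nitrone to an alkyne.

What does the nitrone bring? In `C=CC[N+:7](=[CH2:1])[O-:2]`, nitrogen N7 stands between two reacting atoms: it is joined to the methylene end C1 by a double bond and to oxygen O2 by a single bond. N7 bears the formal positive charge and O2 the formal negative charge. N7 also carries an allyl group, whose terminal double bond lies outside the reacting atoms. C1 bears two hydrogens.

What does the alkyne bring? In `[CH:8]#[C:9]C1CC1`, C8 and C9 are joined by a triple bond. C8 is the terminal carbon and bears one hydrogen, while C9 bears a cyclopropyl group.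

Which atoms of the two molecules become joined? C1-C8 forms, linking the methylene end of the nitrone to the hydrogen-bearing end of the alkyne. O2-C9 forms, linking the oxygen to the carbon with the cyclopropyl group. These are the two new bonds.

Which bonds within the two molecules are drawn differently? C1-N7 drops to a single bond. C8-C9 is drawn as a triple bond in the alkyne and as a double bond in the product.

What shape do the reacting atoms take at the saddle point? C1, N7, O2, C9 and C8 form a ring of five atoms there.

What is new in the product? `C=CC[N:7]1[CH2:1][CH:8]=[C:9](C2CC2)[O:2]1` has a five-membered ring that holds one nitrogen, one oxygen and three carbons, with a double bond between C8 and C9. Neither N7 nor O2 bears a formal charge, N7 keeps its allyl group, and C9 keeps its cyclopropyl group.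

In this class two molecules meet at the saddle point; level, geometries and harmonic frequencies: B3LYP-D3(BJ)/def2-SVP, gas phase; both barriers count from the separated molecules.

Added here is the change in zero-point energy, the energy that a molecule's vibrations keep even at absolute zero.

In electronic energy 7.8 kcal/mol, with zero-point energy 8.9 kcal/mol: this reaction's correction comes to +1.1 kcal/mol.

Four in five of 203 counted reactions of the class show a correction from +0.8 kcal/mol to +1.4 kcal/mol, median +1.1 kcal/mol.

What to try on a further reaction of the class: add 1.1 kcal/mol, allow a margin of 0.3 kcal/mol; at least four cases in five stayed inside that.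

Here: 7.8 kcal/mol plus 1.1 kcal/mol makes 8.9 kcal/mol, against 8.9 kcal/mol computed: 0.0 kcal/mol apart, inside the margin.

How often such an estimate holds was counted on some computed cases of the class; for further cases it may hold less often.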